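Take the carbonyl oxide `[CH2:7]=[O+:9][O-:2]` and look at its two partners as drawn: `[CH2:8]=[C:6](C=O)CC` in the ethyl member and `[CH2:8]=[C:6](F)C=O` in the fluoro member. What sits where? Each partner has a bare methylene end, C8, and a substituted carbon, C6. That carbon carries an aldehyde group and the group we vary, ethyl in one partner and fluorine in the other. Two new bonds must form, C7-C8 and O2-C6, while C7-O9 and C8-C6 each drop to a single bond. You can see, then, that the varied group stands directly on an atom that gains a bond. Both transition states have the same shape, exo, with the aldehyde carbonyl group s-cis to the reacting C8-C6 double bond.

What would you expect from the structures alone? The forecaster reasoned that the ethyl group would do little to help O2 attack C6. It reasoned that the strong pull of fluorine would make C6 a better target for O2. It also thought that fluorine would make C8 more receptive toward C7. The forecaster expected the fluoro member to have the lower barrier, and it guessed a definite size for the gap.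

The level is ωB97M-V/def2-TZVP//B3LYP-D3(BJ)/def2-SVP in the gas phase and the energies are given in electronic energy, unless something else is named; a barrier is counted from the separated molecules. The blind forecast that the fluoro member would have the lower barrier holds: the barrier in electronic energy above the separated molecules at ωB97M-V/def2-TZVP//B3LYP-D3(BJ)/def2-SVP in the gas phase for the fluoro member, -6.2 kcal/mol, is lower than that for the ethyl member, -5.0 kcal/mol. On the size of the gap, the blind forecast of 2.5 kcal/mol for the gap by which the fluoro member would lie below the other, both barriers taken in electronic energy above the separated molecules at ωB97M-V/def2-TZVP//B3LYP-D3(BJ)/def2-SVP in the gas phase, came out 1.3 kcal/mol too large, which counts as a hit. Set the two members side by side in the calculation, and the barrier in electronic energy above the separated molecules at ωB97M-V/def2-TZVP//B3LYP-D3(BJ)/def2-SVP in the gas phase of the fluoro member lies 1.2 kcal/mol below that of the ethyl member.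

Now, what do the two transition states look like? Charges are IAO charges and bond orders are Wiberg bond orders in the IAO basis, at B3LYP-D3(BJ)/def2-SVP. The transition state is early in both members, and the calculation adds that the two members are about the same in the mean share of their change in bond order that the two forming bonds have made, the charge on C7 and the charge on O2, all at the transition state.

Where should you look next? Go to the atom that carries the change: the charge on C6 at the transition state of the ethyl member, 0.02 e, is more negative than that at the transition state of the fluoro member, 0.29 e. How evenly do C7-C8 and O2-C6 form? In the computed structures, the synchronicity at the transition state of the fluoro member, 0.68, is smaller than that at the transition state of the ethyl member, 0.76. And where does the step end? In the calculation, the reaction energy in electronic energy between the separate, relaxed molecules of the two sides at ωB97M-V/def2-TZVP//B3LYP-D3(BJ)/def2-SVP in the gas phase for the ethyl member, -69.6 kcal/mol, is higher than that for the fluoro member, -75.9 kcal/mol.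

That leaves the methylene end, the atom at the far side of the alkene from the varied group. There, the charge on C8 at the transition state of the ethyl member, -0.29 e, is more positive than that at the transition state of the fluoro member, -0.34 e. Does the barrier go along with the charge on C8?

In this pair the lower barrier in electronic energy above the separated molecules at ωB97M-V/def2-TZVP//B3LYP-D3(BJ)/def2-SVP in the gas phase goes with the more negative charge on C8 at the transition state.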